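`O=c1o[cH:3][c:7](C(F)(F)F)[cH:1][cH:6]1.C[C:2]#[C:4]C(F)(F)F`

Both reactions start from the same ring, `O=c1o[cH:3][c:7](C(F)(F)F)[cH:1][cH:6]1`: six ring atoms, one of them oxygen, with a carbonyl group beside that oxygen. Its trifluoromethyl group sits on C7. Each reaction brings in a triple bond with a methyl group on C2; the trifluoromethyl member runs `O=c1o[cH:3][c:7](C(F)(F)F)[cH:1][cH:6]1.C[C:2]#[C:4]C(F)(F)F>>C[C:2]1=[C:4](C(F)(F)F)[C@@H:6]2C(=O)O[C@H:3]1[C:7](C(F)(F)F)=[CH:1]2`, and the bromo member starts from `C[C:2]#[C:4]Br`. In both, the same two bonds form, C6-C4 and C3-C2.

Draw the two side by side and only one spot changes: the group on C4, trifluoromethyl in one member, bromo in the other. C4 gains a bond in the reaction, so the change sits directly on a reacting atom. What does that swap do to the barrier? Does the bond at C4 look different at the transition state? Does the other end of the triple bond, at C2, register the swap at all?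

What follows is electronic energy at ωB97M-V/def2-TZVP on geometries from B3LYP-D3(BJ)/def2-SVP in the gas phase wherever nothing else is named, with each barrier counted from the separated molecules. Going from the trifluoromethyl member to the bromo member raises the barrier in electronic energy above the separated molecules at ωB97M-V/def2-TZVP//B3LYP-D3(BJ)/def2-SVP in the gas phase by 2.2 kcal/mol, from 21.9 kcal/mol to 24.1 kcal/mol.

Now the transition states, starting with C6-C4, the new bond that reaches the carbon carrying the changed group. C6-C4 at the transition state of the trifluoromethyl member, 2.25 Å, is shorter than that bond at the transition state of the bromo member, 2.32 Å. The other new bond, C3-C2, ends on the carbon with the methyl group. How do the two new bonds compare inside each structure? C6-C4 at the transition state of the trifluoromethyl member, 2.25 Å, and C3-C2, 2.25 Å, are about the same. C6-C4 at the transition state of the bromo member, 2.32 Å, is longer than C3-C2, 2.22 Å.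

Distances are one measure of progress, and bond orders are another: bond orders are Wiberg bond orders in the IAO basis, at B3LYP-D3(BJ)/def2-SVP. At the transition state of the trifluoromethyl member, C3-C2 and C6-C4 are about equally far along. Across the pair, the two members are about the same in the C3-C2 distance, the share of its change in bond order that C6-C4 has made and the share of its change in bond order that C3-C2 has made, all at the transition state. Along the path as a whole, the transition state is early in both members.

Now the far end of the step. In both drawn products, C1-C7 has become a double bond, C4-C2 has gone from triple to double, and the group on C4 is still in place. For the whole step, the reaction energy in electronic energy between the separate, relaxed molecules of the two sides at ωB97M-V/def2-TZVP//B3LYP-D3(BJ)/def2-SVP in the gas phase for the trifluoromethyl member, -42.6 kcal/mol, is higher than that for the bromo member, -45.2 kcal/mol.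

Does the C6-C4 distance at the transition state go along with the barrier in this pair?

In this pair the lower barrier in electronic energy above the separated molecules at ωB97M-V/def2-TZVP//B3LYP-D3(BJ)/def2-SVP in the gas phase goes with the shorter C6-C4 distance at the transition state.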